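On seeing `C1CC1/[CH:6]=[CH:2]/[CH:1]=[CH2:7].NC(=O)[CH:5]=[CH2:8]>>NC(=O)[C@@H:5]1[CH2:7][CH:1]=[CH:2][C@@H:6](C2CC2)[CH2:8]1`, the forecaster thought that the polarization of the two molecules would shape what happens at the transition state.

The step drawn here, read from left to right, is a Diels-Alder reaction.

Partner A is `[CH2:7]=[CH:1]/[CH:2]=[CH:6]/C1CC1`, which bears C1, C2, C6 and C7, and partner B is `[CH2:8]=[CH:5]C(N)=O`, which bears C5 and C8.

Which bonds must change? The drawn structures settle that. Two bonds form, C7-C5 and C6-C8, and they close a six-membered ring made of C5, C7, C1, C2, C6 and C8. C1-C2 rises to a double bond. C7-C1 drops to a single bond, C2-C6 drops to a single bond and C5-C8 drops to a single bond. The cyclopropyl group stays on C6 and the amide group stays on C5, so both substituents end up on the new ring.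

What should the two new bonds look like at the transition state? The forecaster reasoned that the cyclopropyl group would donate electron density into the chain and raise the orbital coefficient at the remote end, C7. It reasoned that the amide would withdraw electron density and leave C8 as the electron-poor end of its double bond. The forecaster expected C6-C8 to be the longer and less developed of the two forming bonds. C7-C5 should be somewhat shorter and more advanced.

How high should the climb be? The forecaster judged the amide a weak activating group. It reasoned that the entropic cost of bringing two molecules together would add to the barrier in free energy.

And the look of the transition state? The forecaster pictured an early one, with both forming bonds still stretched and the reacting carbons only starting to pyramidalize.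

How high, then, is the climb? Here the level is ωB97X-D/def2-SVP//B3LYP-D3(BJ)/def2-SVP in the gas phase, energies are told in free energy (low modes after Grimme, 1 atm) and a barrier is measured from the separated molecules, save where something else is named. The calculation opens with an 11.1 kcal/mol barrier at B3LYP-D3(BJ)/def2-SVP in the gas phase, in electronic energy, above the separated molecules. The 20.1 kcal/mol of electronic energy to distort partner A, the 10.1 kcal/mol of electronic energy to distort partner B and the electronic interaction energy of -19.1 kcal/mol between them add up to the barrier of 11.1 kcal/mol in electronic energy above the separated molecules at B3LYP-D3(BJ)/def2-SVP in the gas phase. The electronic distortion energy of partner B at B3LYP-D3(BJ)/def2-SVP in the gas phase, 10.1 kcal/mol, is smaller than that of partner A, 20.1 kcal/mol. The full climb comes out as a 30.8 kcal/mol barrier at ωB97X-D/def2-SVP//B3LYP-D3(BJ)/def2-SVP in the gas phase, in free energy (low modes after Grimme, 1 atm), above the separated molecules. The blind forecast of 27.0 kcal/mol for the barrier in free energy (low modes after Grimme, 1 atm) above the separated molecules at ωB97X-D/def2-SVP//B3LYP-D3(BJ)/def2-SVP in the gas phase proved 3.8 kcal/mol too low.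

What does the whole step deliver? The calculation has a reaction energy of -31.4 kcal/mol at ωB97X-D/def2-SVP//B3LYP-D3(BJ)/def2-SVP in the gas phase, in free energy (low modes after Grimme, 1 atm), between the separate, relaxed molecules of the two sides.

Now the two new bonds at the transition state. The optimised structure has C7-C5 measuring 2.34 Å at the transition state. The forecast of 2.18 Å for C7-C5 proved 0.16 Å too short. The other new bond shows C6-C8 measuring 2.14 Å. The forecast of 2.38 Å for C6-C8 proved 0.24 Å too long. The path ends with C7-C5 measuring 1.54 Å at the product end of the path and C6-C8 measuring 1.54 Å.

How much charge has moved between the two molecules? The charges are IAO charges and the bond orders are of Wiberg's kind, in the IAO basis, at B3LYP-D3(BJ)/def2-SVP. Partner A has given up 0.08 e of charge at the transition state, and partner B has taken up 0.08 e of charge at the transition state.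

How far has the step come at the transition state? The two new bonds carry a bond order of 0.32 for C7-C5 at the transition state and a bond order of 0.41 for C6-C8. Within partner A there stand a bond order of 1.39 for C1-C2, a bond order of 1.53 for C7-C1 and a bond order of 1.42 for C2-C6. In partner B there is a bond order of 1.46 for C5-C8. C7-C5 has made 32% of its change in bond order, and C6-C8 has made 41% of its change in bond order. On average the two forming bonds stand at 36% of their change in bond order. The blind forecast that the transition state would be early holds: the transition state is early. For steps of this kind the more reliable ωB97M-V/def2-TZVP puts the reaction energy about 6 kcal/mol higher than ωB97X-D/def2-SVP does, which would make it about -25 kcal/mol in free energy for this step.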